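`C[O:4][CH:7](N)[CH:3]=[O:2]`

An aldehyde group and a carbon bearing methoxy and amino groups stand side by side in the reactant, an open chain of two carbons. C7 bears the methoxy group through O4, the amino group and one hydrogen; next to it stands C3, the aldehyde carbon, with one hydrogen and a double bond to O2: `C[O:4][CH:7](N)[CH:3]=[O:2]>>C[O:4][CH:3]1[O:2][CH:7]1N`. A class here gathers steps in which the same bonds change; in this step two carbon-oxygen bonds form, a carbon-oxygen bond breaks and a carbon-oxygen double bond becomes a single bond; its fellow members are steps that start from one molecule, from two public data sets, recomputed here. Membership goes by the changing bonds and by which of them share an atom, not by what else the molecule bears; the largest member has 10 non-hydrogen atoms.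

Which bonds change between these atoms? C7-O4 breaks, and the methoxy oxygen O4 ends up on the other carbon through the new bond C3-O4. C7-O2 forms, joining the aldehyde oxygen to the carbon that bore the methoxy group, and C3-O2 drops to a single bond.

How are the reacting atoms arranged at the saddle point? C3, O2, C7 and O4 form a ring of four atoms there, with the four changing bonds as its sides.

What is new in the product? It holds a ring of three atoms, C3, O2 and C7, with O2 as the ring oxygen. C3 now bears the methoxy group, the ring oxygen and one hydrogen; C7 bears the amino group, the ring oxygen and one hydrogen.

Barriers from the minimum at the reactant end of the path, in electronic energy, in the gas phase, on geometries optimised at B3LYP-D3(BJ)/def2-SVP. Between M06-2X/def2-TZVP and ωB97M-V/def2-TZVP this step's barrier moves by -1.6 kcal/mol: from 43.8 kcal/mol to 42.2 kcal/mol. That move has a median of -3.0 kcal/mol in its class (72 steps computed alike) and runs from -3.9 kcal/mol to -2.4 kcal/mol in eight of ten: this step lies over the upper end of that span. What carries over to a next step computed alike is the barrier at M06-2X/def2-TZVP plus the class's median, with an allowance of 0.9 kcal/mol, as an estimate of the barrier at ωB97M-V/def2-TZVP: it held in eight of ten or more of these steps. Two distances for this step: 1.6 kcal/mol between its barriers at M06-2X/def2-TZVP and at ωB97M-V/def2-TZVP as they stand, 1.4 kcal/mol once the median is added (40.8 kcal/mol): the latter is outside the allowance. This step belongs to the 72 steps counted.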